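`C[C:6]([CH:9]=[CH2:4])=[CH2:2].COC(=O)[CH:8]=[CH2:7]`

Student: How much does the barrier of this cycloaddition depend on the level of theory that I quote it at?

Tutor: Begin with the bonds, and the energies will find their place. Two new bonds have to be made: C4-C7 forms, and C2-C8 forms. Nothing has to be broken outright. Read the labelled reaction `C[C:6]([CH:9]=[CH2:4])=[CH2:2].COC(=O)[CH:8]=[CH2:7]>>COC(=O)[C@H:8]1[CH2:2][C:6](C)=[CH:9][CH2:4][CH2:7]1` and follow the remaining four bonds. In the diene `C[C:6]([CH:9]=[CH2:4])=[CH2:2]`, C4-C9 drops to a single bond and C6-C2 drops to a single bond, while C9-C6 between them rises to a double bond. In the acrylate `COC(=O)[CH:8]=[CH2:7]`, C7-C8 drops to a single bond. C6 carries the methyl group and C8 carries the ester group. In the product `COC(=O)[C@@H:8]1[CH2:7][CH2:4][CH:9]=[C:6](C)[CH2:2]1` these two carbons are linked through the methylene C2.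

At the saddle point the reacting atoms C4, C9, C6, C2, C8 and C7 form a ring of six atoms. The diene is s-cis there, and the approach is the exo one.

Now to your question. The saddle point and the minima on both sides were optimised once, at B3LYP-D3(BJ)/def2-SVP in the gas phase. Every other level is a single point on those structures. How high is the barrier at the level of the optimisation? What does each of the other three levels give for it? What does each give for the reaction energy?

One convention comes before any energy: barriers are counted from the separated molecules; unless something else is named they are given in electronic energy, in the gas phase, at B3LYP-D3(BJ)/def2-SVP. For the optimisation level, the climb comes out as an 11.6 kcal/mol barrier in electronic energy above the separated molecules at B3LYP-D3(BJ)/def2-SVP in the gas phase. The product side comes with a reaction energy in electronic energy between the separate, relaxed molecules of the two sides at B3LYP-D3(BJ)/def2-SVP in the gas phase that comes to -46.8 kcal/mol.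

Take next the level that has the same name for the functional and the other basis set. There the calculation finds a 15.1 kcal/mol barrier in electronic energy above the separated molecules at B3LYP-D3(BJ)/def2-TZVP//B3LYP-D3(BJ)/def2-SVP in the gas phase. As for the shift, set against B3LYP-D3(BJ)/def2-SVP, B3LYP-D3(BJ)/def2-TZVP//B3LYP-D3(BJ)/def2-SVP raises the barrier, counted from the separated molecules, by 3.5 kcal/mol, both in electronic energy in the gas phase. Beside it stands a reaction energy in electronic energy between the separate, relaxed molecules of the two sides at B3LYP-D3(BJ)/def2-TZVP//B3LYP-D3(BJ)/def2-SVP in the gas phase that comes to -39.0 kcal/mol.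

The third level in the series yields a 12.0 kcal/mol barrier in electronic energy above the separated molecules at PBE0-D3(BJ)/def2-TZVP//B3LYP-D3(BJ)/def2-SVP in the gas phase. Here, set against B3LYP-D3(BJ)/def2-SVP, PBE0-D3(BJ)/def2-TZVP//B3LYP-D3(BJ)/def2-SVP moves the barrier, counted from the separated molecules, by 0.4 kcal/mol, which counts as about the same, both in electronic energy in the gas phase. For the two sides of the reaction this single point has a reaction energy in electronic energy between the separate, relaxed molecules of the two sides at PBE0-D3(BJ)/def2-TZVP//B3LYP-D3(BJ)/def2-SVP in the gas phase that comes to -51.0 kcal/mol.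

The fourth level remains. Its single point on the saddle point leads to an 18.4 kcal/mol barrier in electronic energy above the separated molecules at ωB97M-V/def2-TZVP//B3LYP-D3(BJ)/def2-SVP in the gas phase. For the product side it returns a reaction energy in electronic energy between the separate, relaxed molecules of the two sides at ωB97M-V/def2-TZVP//B3LYP-D3(BJ)/def2-SVP in the gas phase that comes to -47.1 kcal/mol. And for the shift you asked about, set against B3LYP-D3(BJ)/def2-SVP, ωB97M-V/def2-TZVP//B3LYP-D3(BJ)/def2-SVP raises the barrier, counted from the separated molecules, by 6.8 kcal/mol, both in electronic energy in the gas phase.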